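In `COC(=O)[C:7]#[N+:1][N-:9]C` the carbon C7 carries a methyl ester group and the terminal nitrogen N9 carries a methyl group, with N1 between them; N1 bears the positive formal charge and N9 the negative one. In `C[C:2](c1cccs1)=[O:4]` the carbonyl carbon C2 carries a methyl group and a thiophene ring, joined through a ring carbon next to sulfur, and O4 is the carbonyl oxygen.

The step as drawn is `COC(=O)[C:7]#[N+:1][N-:9]C.C[C:2](c1cccs1)=[O:4]>>COC(=O)[C:7]1=[N:1][N:9](C)[C@:2](C)(c2cccs2)[O:4]1`. As drawn, from left to right, this step is a 1,3-dipolar cycloaddition of a nitrile imine to a carbonyl group.

Which bonds change in the drawing? Two bonds form: C7-O4 joins the carbon that holds the ester group to the carbonyl oxygen, and N9-C2 joins the nitrogen that holds the methyl group to the carbonyl carbon. O4-C2 drops to a single bond. C7-N1, drawn triple on the left, stands double on the right. In the product, C7, N1, N9, C2 and O4 make up a ring of five atoms.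

The calculation locates a saddle point between the two sides, and there the reacting atoms form a ring of five atoms. That saddle point and the minima on both sides were optimised at B3LYP-D3(BJ)/def2-SVP. Every other level is a single point on those geometries. Two questions stay open: how high is the barrier at each level, and how far does the number differ from level to level?

The setting, unless another is named: electronic energy, B3LYP-D3(BJ)/def2-SVP, the gas phase, with a barrier measured from the separated molecules. The geometry's own level yields a 4.1 kcal/mol barrier in electronic energy above the separated molecules at B3LYP-D3(BJ)/def2-SVP in the gas phase. A single-point calculation gives an 8.8 kcal/mol barrier in electronic energy above the separated molecules at M06-2X/6-31G(d)//B3LYP-D3(BJ)/def2-SVP in the gas phase. The other single-point calculation arrives at a 9.6 kcal/mol barrier in electronic energy above the separated molecules at ωB97M-V/def2-TZVP//B3LYP-D3(BJ)/def2-SVP in the gas phase.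

Now the reaction energies. The geometry's own level returns a reaction energy that comes to -44.0 kcal/mol in electronic energy between the separate, relaxed molecules of the two sides at B3LYP-D3(BJ)/def2-SVP in the gas phase. Next stands a reaction energy that comes to -53.1 kcal/mol in electronic energy between the separate, relaxed molecules of the two sides at M06-2X/6-31G(d)//B3LYP-D3(BJ)/def2-SVP in the gas phase. The remaining level gives a reaction energy that comes to -49.4 kcal/mol in electronic energy between the separate, relaxed molecules of the two sides at ωB97M-V/def2-TZVP//B3LYP-D3(BJ)/def2-SVP in the gas phase.

How far does each single-point barrier lie from the value at the geometry's own level? Set against B3LYP-D3(BJ)/def2-SVP, M06-2X/6-31G(d)//B3LYP-D3(BJ)/def2-SVP raises the barrier, counted from the separated molecules, by 4.7 kcal/mol; both barriers are in electronic energy in the gas phase. For the second single point, set against B3LYP-D3(BJ)/def2-SVP, ωB97M-V/def2-TZVP//B3LYP-D3(BJ)/def2-SVP raises the barrier, counted from the separated molecules, by 5.5 kcal/mol; both barriers are in electronic energy in the gas phase.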